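What could the forecaster see, and what not? It saw the drawn structures, the list of changing bonds and the question asked; it saw no number of the calculation. The reactant is `CC[N:8](C)[CH2:1][NH2:7]`. C1 carries H1, the amino nitrogen N7 and the tertiary nitrogen N8, which also bears an ethyl and a methyl group. On the product side stand two molecules, `[NH2+:7]=[CH-:1]` and `CC[NH:8]C`. Read side by side, the drawings say that N8-H1 forms, that C1-H1 breaks and that C1-N8 breaks. C1, H1 and N8 are the reacting atoms, and they form a ring of three atoms at the transition state.

What did the forecaster make of this? The forecaster reasoned that a hydrogen shift between two neighbouring atoms through so tight a ring should be costly. It reasoned that a strong bond from carbon to hydrogen would have to give before the new bond to nitrogen could repay it. The forecaster thought that the lone pair of the amino group on C1 could ease the cost somewhat, but that the alkyl groups on N8 could not offset the price of a divalent carbon. A high barrier was therefore expected. The forecaster judged the step to be strongly endothermic, and it concluded that the transition state should be late. From that the forecaster inferred that C1-H1 would be considerably stretched and that N8-H1 would already be fairly short.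

What has to be known before any number can be weighed? Whose numbers they are, and of what kind.

The RGD1 data set reports no path followed from this saddle point at a DFT level; it assigned the saddle point to this reaction with a trained classifier. The saddle point and the energies are the set's: electronic energies at B3LYP-D3/TZVP in the gas phase, each side as the set optimised it, each molecule on its own. Ours, at B3LYP-D3(BJ)/def2-SVP on the set's geometries, are the bond orders (Wiberg, IAO basis) and the IAO charges.

How close has the hydrogen come to its new partner? The optimised saddle point has an N8-H1 distance of 1.37 Å at the transition state. On that distance, the forecast of 1.22 Å for N8-H1 is 0.15 Å shorter than the calculated value and counts as a hit. And how much has the old bond to carbon given? The same structure shows a C1-H1 distance of 1.20 Å. The forecast of 1.45 Å for C1-H1 is 0.25 Å longer than the calculated value. The third edge of the ring is the remaining question of geometry, and here the calculation finds a C1-N8 distance of 2.26 Å.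

Lengths alone say nothing about the share of each change, which is a matter of bond orders. At the hydrogen, N8-H1 has made 32% of its change in bond order, and C1-H1 has made 33% of its change in bond order. For the bond between carbon and the tertiary nitrogen, C1-N8 has made 48% of its change in bond order. A direct comparison of two of these is available: C1-N8 is further along than N8-H1 at the transition state. The bond from C1 to the amino nitrogen is not drawn as forming or breaking, and for it the analysis returns a C1-N7 bond order of 1.43 at the transition state. Over the ring as a whole, the three forming and breaking bonds have made 38% of their change in bond order on average. Where does that place the saddle point between the two sides? The blind forecast that the transition state would be late does not hold: this is an early transition state.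

How do the two sides compare in energy? The split into two molecules comes with a reaction energy of 51.0 kcal/mol. For the way back there is a 12.0 kcal/mol reverse barrier above the separate products. How high, finally, is the climb itself? The computed answer is a barrier above the reactant that comes to 63.1 kcal/mol. Against that figure, the blind forecast of 65.0 kcal/mol for the barrier lies 1.9 kcal/mol over the calculated value and counts as a hit.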